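On seeing `C/[CH:4]=[CH:6]\C[C:7](C)(C)[CH:8]=O` set beside `C[C@@H:4]([CH:8]=O)[C@@H:6]1C[C:7]1(C)C`, the forecaster thought of a formyl group that walks across a double bond while a small ring is built. The drawn structures say what has to happen. C7 is the quaternary carbon that carries two methyl groups and the aldehyde carbon C8. C4 and C6 are the two alkene carbons, and a methylene group links C6 to C7. The bond C7-C8 breaks. The bond C8-C4 forms. The bond C7-C6 forms as well, and it closes a ring of three carbons with the methylene group. The labelled reaction is `C/[CH:4]=[CH:6]\C[C:7](C)(C)[CH:8]=O>>C[C@@H:4]([CH:8]=O)[C@@H:6]1C[C:7]1(C)C`.

The forecaster reasoned that C7 could carry some radical character once the aldehyde carbon starts to leave, since two methyl groups flank it. It thought that C8 could carry a share of that character through its carbonyl group. The forecaster argued that one and the same carbon is let go by C7 and taken up by C4, so C8 should sit roughly midway between its two partners. It expected C7-C8 to be stretched at the saddle point. It expected C8-C4 to be still long there, because the acyl fragment would have to rotate to reach C4. The forecaster judged that the exchange offers little driving force and that the product ring costs energy, so the barrier should lie above usual pericyclic values and below plain homolysis. The forecaster concluded that bond breaking and bond making would be about equally advanced, and it guessed a central transition state.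

Now to the optimised saddle point, where the reacting atoms C4, C6, C7 and C8 form a ring of four. The bond that has to go starts with C7-C8 at 1.52 Å at the reactant end of the path, and the calculation finds C7-C8 at 2.03 Å at the transition state. For this breaking bond, the forecast of 2.15 Å for C7-C8 is 0.12 Å longer than the calculated value and counts as a hit. The migrating carbon's new link comes out with C8-C4 at 1.76 Å, on its way to C8-C4 at 1.52 Å at the product end of the path. The blind forecast of 2.30 Å for C8-C4 at the transition state is 0.54 Å longer than the calculated value. The ring-closing contact stands with C7-C6 at 2.05 Å.

How far have the bonds come? A word on definitions: the bond orders are of Wiberg's kind, in the IAO basis and the charges are IAO charges, at B3LYP-D3(BJ)/def2-SVP. By that count, C7-C8 has made 52% of its change in bond order at the transition state, and C8-C4 has made 61% of its change in bond order. For the ring closure, C7-C6 has made 25% of its change in bond order. The former double bond shows a C6-C4 bond order of 1.21. As an overall figure, on average the three forming and breaking bonds stand at 46% of their change in bond order. On the place of the saddle point along the path, the blind forecast that the transition state would be central holds: the transition state is central.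

What remains is the height of the climb. For the convention, energies are given in electronic energy at ωB97M-V/def2-TZVP//B3LYP-D3(BJ)/def2-SVP in the gas phase, unless something else is named, and a barrier is counted from the minimum at the reactant end of the path. The rearrangement has a 69.2 kcal/mol barrier in electronic energy above the minimum at the reactant end of the path at ωB97M-V/def2-TZVP//B3LYP-D3(BJ)/def2-SVP in the gas phase. Against that number, the blind forecast of 52.0 kcal/mol for the barrier in electronic energy above the minimum at the reactant end of the path at ωB97M-V/def2-TZVP//B3LYP-D3(BJ)/def2-SVP in the gas phase lies 17.2 kcal/mol under the calculated value.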